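I start with the bonds in `Fc1ccccc1[C:5](=[CH2:4])/[CH:10]=[CH:7]\[CH:3]=[CH:1]/[CH3:8]>>Fc1ccccc1/[C:5]([CH3:4])=[CH:10]/[CH:7]=[CH:3]\[CH:1]=[CH2:8]`: H8-C8 has to break and H8-C4 has to form. The step drawn here, read from left to right, is a [1,7]-sigmatropic hydrogen shift. Now I read the chain. Seven carbons run from C8 to C4, through C1, C3, C7, C10 and C5. The aryl ring with its fluorine hangs on C5. On the left, C8 is the methyl end and C4 the methylene end. On the right, C8 is the methylene end and C4 the methyl end. The drawn double bonds have to shift as well. C8-C1 rises to a double bond, and so do C3-C7 and C10-C5. C1-C3, C7-C10 and C5-C4 each drop to a single bond.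

That gives me three questions. How high is the saddle point of this hydrogen transfer? Where do the two sides lie relative to each other? How far do those two answers depend on the level? The saddle point and the minima on both sides were optimised at B3LYP-D3(BJ)/def2-SVP, and every level I use stands on those structures. One convention now: what follows is electronic energy at B3LYP-D3(BJ)/def2-SVP in the gas phase wherever nothing else is named, with each barrier counted from the reactant at its lowest located minimum.

The passage of H8 from C8 to C4 costs a barrier in electronic energy above the reactant at its lowest located minimum at B3LYP-D3(BJ)/def2-SVP in the gas phase that comes to 19.5 kcal/mol. The two sides are separated by a reaction energy in electronic energy between the separate, relaxed molecules of the two sides at B3LYP-D3(BJ)/def2-SVP in the gas phase that comes to -3.4 kcal/mol.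

I keep the functional and take another basis set: B3LYP-D3(BJ)/6-31G(d). The hydrogen transfer now has a barrier in electronic energy above the reactant at its lowest located minimum at B3LYP-D3(BJ)/6-31G(d)//B3LYP-D3(BJ)/def2-SVP in the gas phase that comes to 20.7 kcal/mol. Going from B3LYP-D3(BJ)/def2-SVP to B3LYP-D3(BJ)/6-31G(d)//B3LYP-D3(BJ)/def2-SVP, in electronic energy in the gas phase, raises the barrier, counted from the reactant at its lowest located minimum, by 1.2 kcal/mol. The two sides come out with a reaction energy in electronic energy between the separate, relaxed molecules of the two sides at B3LYP-D3(BJ)/6-31G(d)//B3LYP-D3(BJ)/def2-SVP in the gas phase that comes to -3.5 kcal/mol.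

Now I take another functional with its own basis set: M06-2X/def2-TZVP. On the same structures the transfer has a barrier in electronic energy above the reactant at its lowest located minimum at M06-2X/def2-TZVP//B3LYP-D3(BJ)/def2-SVP in the gas phase that comes to 23.8 kcal/mol. For the two sides the calculation gives a reaction energy in electronic energy between the separate, relaxed molecules of the two sides at M06-2X/def2-TZVP//B3LYP-D3(BJ)/def2-SVP in the gas phase that comes to -3.5 kcal/mol. Going from B3LYP-D3(BJ)/def2-SVP to M06-2X/def2-TZVP//B3LYP-D3(BJ)/def2-SVP, in electronic energy in the gas phase, raises the barrier, counted from the reactant at its lowest located minimum, by 4.4 kcal/mol.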